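The bonds I have to make can be read from the drawing `N#Cc1cccc([C:3]#[N+:4][O-:5])c1.CO[C:2]#[CH:8]>>CO[c:2]1[c:3](-c2cccc(C#N)c2)[n:4][o:5][cH:8]1`: C3-C2 and O5-C8. As drawn, from left to right, this step is a 1,3-dipolar cycloaddition of a nitrile oxide to an alkyne.

Two molecules stand on the left. The larger-looking partner on the page, `N#Cc1cccc([C:3]#[N+:4][O-:5])c1`, is a benzene ring with two groups in a meta relationship: a cyano group and the nitrile oxide unit. In that unit, C3 is attached to the ring and triple-bonded to N4, N4 carries a formal plus charge, and O5 sits at the open end with a formal minus charge. The other molecule, `[CH:8]#[C:2]OC`, is small: C2 carries a methoxy group, C8 carries a hydrogen, and a triple bond joins the two carbons.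

The right side is one molecule, `CO[c:2]1[cH:8][o:5][n:4][c:3]1-c1cccc(C#N)c1`, with a new ring of five atoms attached to the benzene ring. C3-C2 is a new bond between the carbon bearing the aryl group and the carbon bearing the methoxy group. O5-C8 is a new bond between the oxygen and the carbon bearing the hydrogen. I find nothing drawn as broken outright, because no atom leaves its partner. C3-N4 and C2-C8 are triple on the left, and on the right both stand in the new ring as double bonds. The formal charges on N4 and O5 are gone on the product side. Every atom of the two starting molecules appears in the product.

Each reaction energy is taken between the separate, relaxed molecules of the two sides; the geometries come from B3LYP-D3(BJ)/def2-SVP and stay the same at both levels; all energies are electronic energies in the gas phase. For this step the calculation gives a reaction energy of -80.3 kcal/mol at B3LYP/def2-SVP and of -86.6 kcal/mol at B3LYP-D3(BJ)/def2-SVP: a shift of -6.3 kcal/mol. For this class (231 counted steps), the same change of level shifts the reaction energy by -7.0 kcal/mol in the median, by -8.5 kcal/mol to -5.4 kcal/mol in eight of ten; this step, one of those counted, lies inside that span. As to a further step of the class, the reaction energy at B3LYP-D3(BJ)/def2-SVP is estimated as the one at B3LYP/def2-SVP less 7.0 kcal/mol, usually to within 1.6 kcal/mol, that span's farthest reach from its median; the margin is on the shift between the two levels alone, not on how accurate either level is. On this step: -80.3 kcal/mol less 7.0 kcal/mol gives -87.3 kcal/mol, where B3LYP-D3(BJ)/def2-SVP gives -86.6 kcal/mol; the two values lie 0.7 kcal/mol apart, inside the margin.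

How often such an estimate holds was counted on some computed cases of the class; for further cases it may hold less often.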